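What does one methyl group on the carbon that gives up its hydrogen do to a four-membered fragmentation of a urea? The two reactions at issue are `C[CH2:1][NH:9][C:2](N)=O>>[H]/[N:9]=[CH:1]\C.N[CH:2]=O` and `C[CH:1](C)[NH:9][C:2](N)=O>>C[C:1](C)=[NH:9].N[CH:2]=O`. In each reactant, C1 carries H1 and is bonded to N9, and N9 is bonded to the carbonyl carbon C2. In the products the former H1 sits on C2. C1-H1 breaks, N9-C2 breaks, C2-H1 forms, and C1-N9 rises to a double bond. The products are an imine and the amide `N[CH:2]=O`. At each saddle point the reacting atoms C1, H1, C2 and N9 form a ring of four atoms.

The single change is at C1. The hydrogen member `CCNC(N)=O` has a hydrogen there, and the methyl member `CC(C)NC(N)=O` has a methyl group in that place. The varied group stands directly on an atom that gives up one bond. How high is each barrier? How far has each bond come at the two saddle points? Where does each step stand in energy on the product side?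

A convention for the energies is needed at this point: unless something else is named, an energy here is an electronic energy at B3LYP-D3/TZVP in the gas phase, and a barrier is counted from the reactant as the data set optimised it on its own. The energies are the RGD1 data set's own, at B3LYP-D3/TZVP; the set assigned each saddle point to its reaction with a trained classifier and reports no path followed from any of them at a DFT level; bond orders and charges are ours, at B3LYP-D3(BJ)/def2-SVP on the data set's geometries. For the barrier the computed result is that from the hydrogen member to the methyl member the barrier in electronic energy at B3LYP-D3/TZVP in the gas phase (above the reactant as the data set optimised it on its own) goes down by 4.7 kcal/mol, from 95.2 kcal/mol to 90.5 kcal/mol.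

The varied group stands on C1. The bond to ask about next is C1-H1, beside its counterpart C2-H1. In the optimised geometries, C1-H1 at the transition state of the hydrogen member, 1.64 Å, is longer than C2-H1, 1.28 Å, and C2-H1 at the transition state of the methyl member, 1.25 Å, is shorter than C1-H1, 1.64 Å.

How far has each bond changed? On the measure used, the bond orders are of Wiberg's kind, in the IAO basis, at B3LYP-D3(BJ)/def2-SVP on the data set's geometries. In the hydrogen member, at the transition state of the hydrogen member, N9-C2 is less advanced than C1-H1, and C2-H1 is further along than N9-C2 at the transition state of the hydrogen member. In the methyl member, at the transition state of the methyl member, N9-C2 is less advanced than C1-H1, and C2-H1 is further along than N9-C2 at the transition state of the methyl member. Set side by side, the two members are about the same in the C2-H1 distance, the C1-H1 distance, the N9-C2 distance, the mean share of their change in bond order that the three forming and breaking bonds have made and the synchronicity, all at the transition state.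

What remains is the product side, where the imine carbon C1 bears the varied group: the reaction energy in electronic energy at B3LYP-D3/TZVP in the gas phase (between the molecules of the two sides, each as the data set optimised it on its own) for the methyl member, 24.7 kcal/mol, is lower than that for the hydrogen member, 28.1 kcal/mol.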